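Compound P is `C[c:2]1on[c:6]([CH3:1])[c:7]1-[c:3]1[c:4](C)c(COc2ccc(S(=O)(=O)CC(=O)O)cc2)cc[cH:5]1`. Start at the carboxylic acid end of the drawing: the acid carbon carries a methylene group, which is bonded to a sulfonyl group, and the sulfur of that group sits on a benzene ring. Opposite the sulfur on this ring stands an ether oxygen, and a methylene group carries the chain on to a second benzene ring. Walking round that ring from the carbon bearing the chain, the path reaches C4 and then C3. C3 is bonded to C7 of an isoxazole ring, which holds its oxygen and nitrogen side by side, and C7-C3 is the axis.

Compound Q is `Cc1nn(-c2ccccc2)c2n[c:10](C)[c:16](-[c:14]3[c:9]([CH3:12])ccc[cH:13]3)[c:15]([CH3:11])c12`. Start here at the phenyl group, which sits on a nitrogen of a pyrazole ring. That ring is fused to a pyridine ring, and going round the pyridine ring from its nitrogen the path reaches C10 and then C16. C16 is bonded to C14 of a benzene ring, and C14-C16 is the axis.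

A neural network potential named OrbMol v2 produced both geometries and energies. At the moving part the drawings share a plan: a single bond joins a carbon of a benzene ring to a carbon of a ring holding nitrogen. The step, each time, is a biaryl-type turn through the plane. They part in the nitrogen ring: compound P has a free-standing isoxazole, and compound Q has a pyridine ring fused to a pyrazole. The ether chain of compound P also sits on its axis ring, one atom beyond C4.

Take compound P first, atom by atom round the axis. Of the four atoms beside the axis of compound P, C4 bears a methyl group, C5 bears a hydrogen, C6 bears a methyl group and C2 bears a methyl group. Which atoms meet as the rings pass? In the flat form of compound P C6 lines up with C5, and C2 with C4. Numbers mean gas-phase electronic energy, measured from the first minimum. The turn costs a 17.3 kcal/mol barrier for compound P. One starting conformer of each molecule was followed. The angle between the two ring planes of compound P reads 5° in the transition structure, against about 60° before the turn and about 65° after the turn. Where C6 of compound P passes C5, the nearest approach is H1···H5 at 1.95 Å. The end of compound P lies at 0.2 kcal/mol against the start, which counts as level. The potential approximates ωB97M-V/def2-TZVPD.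

Now walk the same way round the second axis. Around C14-C16 of compound Q, C13 bears a hydrogen, C9 bears a methyl group, C15 bears a methyl group and C10 bears a methyl group. At the saddle point C9 of compound Q faces C15 and C13 faces C10. The path here crosses a saddle point 37.7 kcal/mol above the start for compound Q. The angle between the two ring planes of compound Q moves from about 85° through 12° in the transition state to about 90°. On the edge where C9 of compound Q faces C15, the closest contact at the transition state is H12···H11 at 1.96 Å. End minus start of compound Q is 0.1 kcal/mol, too little to call one the lower. The barrier of compound Q is 20.4 kcal/mol higher than that of compound P. The flanking atoms carry the same groups in both drawings, and the rings that hold them differ. These are different molecules, so a gap in barrier need not come from the axis alone. The pairings named above describe the passage that was followed. One saddle point was found per molecule, and more may exist.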